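Let me look at what is drawn. One partner is `Br[C:6]#[N+:9][O-:5]`. Bromine sits on C6. C6 is joined to N9 and N9 carries O5, so these three atoms make a chain with two ends that can bond. The other partner is `CC[C:2](C)=[CH2:7]`. Its double bond joins C2 and C7. C2 carries a methyl group and an ethyl group. C7 is a methylene end with two hydrogens. The two ends of the alkene differ, and so do the two ends of the chain. I see two ways to join them.

Now the fork. On the substituted carbon at oxygen path, C6-C7 forms and O5-C2 forms, and the product is `CC[C@@:2]1(C)[CH2:7][C:6](Br)=[N:9][O:5]1`. On the substituted carbon at carbon path, C6-C2 forms and O5-C7 forms, and the product is `CC[C@:2]1(C)[CH2:7][O:5][N:9]=[C:6]1Br`. In both cases two bonds form, and the reacting atoms make a ring of five atoms at the transition state. C2-C7 drops to a single bond and C6-N9 drops from a triple to a double bond on either path.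

What would one expect from the drawing alone? The forecaster reasoned that O5 would be the nucleophilic end of the chain. It reasoned that O5 would seek C2 as the carbon best able to stabilise positive charge. The forecaster thought that bromine would make C6 electrophilic. It expected C6 to seek C7 as the nucleophilic and exposed end of the alkene. The forecaster argued that a new carbon-carbon bond at C2 would be awkward with methyl and ethyl beside it and bromine on C6. It reasoned that oxygen would avoid that trouble by having no substituent of its own. The forecaster judged that both lines of thought would point the same way. The forecaster expected that the substituted carbon at oxygen path would have the lower barrier. It guessed a figure for the gap as well.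

The level is ωB97M-V/def2-TZVP//B3LYP-D3(BJ)/def2-SVP in the gas phase and the energies are given in electronic energy, unless something else is named; a barrier is counted from the separated molecules. On the order of the two barriers, the blind forecast that the substituted carbon at oxygen path would have the lower barrier holds: the barrier in electronic energy above the separated molecules at ωB97M-V/def2-TZVP//B3LYP-D3(BJ)/def2-SVP in the gas phase on the substituted carbon at oxygen path, 9.9 kcal/mol, is lower than that on the substituted carbon at carbon path, 13.0 kcal/mol. The blind forecast of 4.0 kcal/mol for the gap by which the substituted carbon at oxygen path would lie below the other, both barriers taken in electronic energy above the separated molecules at ωB97M-V/def2-TZVP//B3LYP-D3(BJ)/def2-SVP in the gas phase, came out 0.9 kcal/mol too large, which counts as a hit.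

Now I walk each path to its saddle point. I need a yardstick for how far a bond has come. The bond orders are of Wiberg's kind, in the IAO basis, at B3LYP-D3(BJ)/def2-SVP.

I take the substituted carbon at oxygen path. Its saddle point shows lengths of 2.29 Å for C6-C7 and 2.52 Å for O5-C2 at the transition state of the substituted carbon at oxygen path. C6-C7 has made 24% of its change in bond order, and O5-C2 has made 17% of its change in bond order.

I turn to the substituted carbon at carbon path, where the partners of C6 and O5 have swapped. Here the saddle point shows lengths of 2.30 Å for C6-C2 and 2.36 Å for O5-C7 at the transition state of the substituted carbon at carbon path. C6-C2 has made 26% of its change in bond order, and O5-C7 has made 23% of its change in bond order.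

Where do these points stand on the way to the products? The transition state is early in both paths.

Now the far end of each path, the ring itself. Both products are five-membered rings with bromine on C6, and they differ in what O5 and C6 hold. The reaction energy in electronic energy between the separate, relaxed molecules of the two sides at ωB97M-V/def2-TZVP//B3LYP-D3(BJ)/def2-SVP in the gas phase on the substituted carbon at carbon path, -57.4 kcal/mol, is higher than that on the substituted carbon at oxygen path, -61.4 kcal/mol.

Back to the fork. The substituted carbon at oxygen path is favoured over the substituted carbon at carbon path, of the paths computed. The gap between the two saddle points is the number I want. The barrier in electronic energy above the separated molecules at ωB97M-V/def2-TZVP//B3LYP-D3(BJ)/def2-SVP in the gas phase of the substituted carbon at oxygen path lies 3.1 kcal/mol below that of the substituted carbon at carbon path.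

A second pair of barriers stands beside these. The barrier in electronic energy above the separated molecules at B3LYP-D3(BJ)/def2-SVP in the gas phase on the substituted carbon at oxygen path, 4.9 kcal/mol, is lower than that on the substituted carbon at carbon path, 7.7 kcal/mol.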